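The 4-fluorophenyl member: `Fc1ccc([NH2+:7][BH3-:9])cc1.C[N:1]=[CH2:3]>>Fc1ccc([NH:7][BH2:9])cc1.C[NH:1][CH3:3]`

The cyclopropyl member: `C1CC1[NH2+:7][BH3-:9].C[N:1]=[CH2:3]>>C1CC1[NH:7][BH2:9].C[NH:1][CH3:3]`

Each of the two reactions drawn here, read from left to right, is a transfer of two hydrogens from an amine borane to an imine.

The two reactions differ at one place: the group on N7 is a 4-fluorophenyl group in the 4-fluorophenyl member and a cyclopropyl group in the cyclopropyl member, and every other atom is the same. The 4-fluorophenyl group is a benzene ring with fluorine opposite the carbon attached to nitrogen. The cyclopropyl group is a three-membered carbon ring. In each amine borane, N7 is bonded to B9, with a formal positive charge on N7 and a formal negative charge on B9. N7 also carries the varied group and two hydrogens, one of them H7; B9 carries three hydrogens, one of them H9. The partner in both members is the same imine: C3 is a methylene carbon doubly bonded to N1, and N1 bears a methyl group. Two bonds form and two break: H7-N7 and B9-H9 break, while H7-N1 and H9-C3 form. C3-N1 drops to a single bond. The varied group sits directly on N7, an atom whose bond to H7 breaks, and next to B9. The products are dimethylamine, from the imine, and a neutral molecule in which N7, bearing the varied group and one hydrogen, is bonded to B9, bearing two hydrogens.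

A barrier means, for both members, the height above the separated molecules; two barriers that lie 1.0 kcal/mol or less apart count as too close to call; each structure is the one optimised at B3LYP-D3(BJ)/def2-SVP, whatever the level of its energy; electronic energy and the gas phase hold for every barrier here.

At M06-2X/def2-TZVP one finds a barrier of 9.0 kcal/mol for the 4-fluorophenyl member and of 10.9 kcal/mol for the cyclopropyl member; between the two lies a gap of 1.9 kcal/mol, the 4-fluorophenyl member being the lower.

The barriers at ωB97M-V/def2-TZVP are 9.5 kcal/mol for the 4-fluorophenyl member and 12.5 kcal/mol for the cyclopropyl member: the 4-fluorophenyl member has the lower one, by 3.0 kcal/mol.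

Between M06-2X/def2-TZVP and ωB97M-V/def2-TZVP the two barriers move by +0.5 kcal/mol (the 4-fluorophenyl member) and +1.6 kcal/mol (the cyclopropyl member): the gap (the cyclopropyl member's barrier less the 4-fluorophenyl member's) goes from +1.9 kcal/mol to +3.0 kcal/mol and so moves by 1.1 kcal/mol.

Over 148 counted pairs, made of 122 reactions of this class, the same change of level moves a barrier by 1.8 kcal/mol in the median and a pair's gap by 0.3 kcal/mol, sizes without sign; eight of ten gaps move by 0.6 kcal/mol or less; the order that is called at M06-2X/def2-TZVP, in 90 pairs, stands at ωB97M-V/def2-TZVP in 80, is turned round in none and is too close to call in 10; the count holds this pair too.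

Where a further pair of the class comes in, take the gap at M06-2X/def2-TZVP as the estimate of the gap at ωB97M-V/def2-TZVP, usually to within 0.6 kcal/mol; a barrier by itself moves by 1.8 kcal/mol in the median, at least twice as far as a gap (0.3 kcal/mol); these numbers leave aside how near either level comes to the truth.

The gap of this pair moves by 1.1 kcal/mol, which lies beyond the 0.6 kcal/mol of eight in ten; the pair's order holds: the 4-fluorophenyl member has the lower barrier at M06-2X/def2-TZVP and at ωB97M-V/def2-TZVP.

How often such an estimate holds was counted on some computed cases of the class; for further cases it may hold less often.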